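The forecaster saw the structures, the bonds that change and what was asked, and it saw no number from the calculation. It had no energy, no length and no bond order to lean on. The reaction as drawn is `COC[N:8]=[N+:4]=[N-:6].FC(F)(F)OC[C:3]#[CH:7]>>COC[n:8]1[n:4][n:6][c:3](COC(F)(F)F)[cH:7]1`. The step drawn here, read from left to right, is a 1,3-dipolar cycloaddition of an azide to an alkyne. Partner A is `COC[N:8]=[N+:4]=[N-:6]`, which bears N4, N6 and N8, and partner B is `[CH:7]#[C:3]COC(F)(F)F`, which bears C3 and C7. On the left, N8 carries the methoxymethyl group, and N4 sits between N8 and N6. C3 carries the trifluoromethoxymethyl group, and C7 is the terminal carbon with its hydrogen. Two bonds form, N8-C7 and N6-C3, and they close a ring of N8, N4, N6, C3 and C7.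

The forecaster judged that the methoxymethyl group on N8 would leave an ordinary alkyl azide. The forecaster thought that the group on C3 would draw on the triple bond from one carbon away and make C7 somewhat more electrophilic. That pull should lower the barrier a little, and it should also pair N8 with C7. Even so, the forecaster reasoned that the step would be slow by nature. It argued that the partners would have to bend and distort considerably, and that the stabilisation of the new ring would come only past the transition state. From these lines the forecaster guessed a figure for the barrier. At the transition state, the forecaster expected N8-C7 to be the shorter forming bond, since the orbital match should favour it. It expected N6-C3 to be the longer one, since C3 should be the more hindered and less electrophilic carbon. The forecaster reasoned that both distances would remain a long way from their final values while inside contact distance, and that the partners would be only partly bent. The forecaster concluded that the transition state would be central.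

Now the calculation, beginning with the height of the climb. The setting, unless another is named: electronic energy, B3LYP-D3(BJ)/def2-TZVP//B3LYP-D3(BJ)/def2-SVP, the gas phase, with a barrier measured from the separated molecules. To see where the climb comes from, take the saddle point apart into its two partners and ask what each pays to bend. The electronic distortion energy of partner B at B3LYP-D3(BJ)/def2-SVP in the gas phase, 7.4 kcal/mol, is smaller than that of partner A, 17.1 kcal/mol. Next comes the interaction between the bent partners. The 17.1 kcal/mol of electronic energy to distort partner A, the 7.4 kcal/mol of electronic energy to distort partner B and the electronic interaction energy of -13.5 kcal/mol between them add up to the barrier of 11.0 kcal/mol in electronic energy above the separated molecules at B3LYP-D3(BJ)/def2-SVP in the gas phase. A solvent around the molecules is a further test of that height. Going from the gas phase to a conductor-like polarizable continuum model of acetonitrile at B3LYP-D3(BJ)/def2-SVP, in electronic energy, raises the barrier, counted from the separated molecules, by 2.0 kcal/mol. Going from the gas phase to the SMD (solvation model based on density) continuum model of acetonitrile at B3LYP-D3(BJ)/def2-SVP, in electronic energy, moves the barrier, counted from the separated molecules, by 0.6 kcal/mol: the two values count as about the same. Does the choice of method move the height? One set of structures, the saddle point and the minima on both sides as optimised at B3LYP-D3(BJ)/def2-SVP, gives a barrier in electronic energy above the separated molecules in the gas phase of 11.0 kcal/mol at B3LYP-D3(BJ)/def2-SVP, 10.7 kcal/mol at PBE0-D3(BJ)/def2-SVP, 16.6 kcal/mol at ωB97M-V/def2-TZVP, 14.7 kcal/mol at ωB97X-D/def2-SVP and 14.9 kcal/mol at B3LYP-D3(BJ)/def2-TZVP. The blind forecast of 25.0 kcal/mol for the barrier in electronic energy above the separated molecules at B3LYP-D3(BJ)/def2-TZVP//B3LYP-D3(BJ)/def2-SVP in the gas phase was 10.1 kcal/mol too high. The other end of the step brings a reaction energy of -68.9 kcal/mol between the separate, relaxed molecules of the two sides, in electronic energy at B3LYP-D3(BJ)/def2-TZVP//B3LYP-D3(BJ)/def2-SVP in the gas phase.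

Back at the saddle point, take the new bonds by turn. The optimised structure has N8-C7 at 2.15 Å at the transition state. The forecast of 2.18 Å for N8-C7 was 0.03 Å too long, which counts as a hit. At the other end of the azide, the same structure has N6-C3 at 2.24 Å. The forecast of 2.30 Å for N6-C3 was 0.06 Å too long, which counts as a hit. Set side by side, N6-C3 at the transition state, 2.24 Å, is longer than N8-C7, 2.15 Å. The finished ring then has N8-C7 at 1.36 Å at the product end of the path and N6-C3 at 1.36 Å.

How far have these bonds come? The charges are IAO charges and the bond orders are of Wiberg's kind, in the IAO basis, at B3LYP-D3(BJ)/def2-SVP. The saddle point carries a bond order of 0.30 for N8-C7 at the transition state and a bond order of 0.27 for N6-C3. Measured along the path, N8-C7 stands at 23% of its change in bond order, and N6-C3 stands at 20% of its change in bond order. N8-C7 and N6-C3 are about equally far along at the transition state. In the azide and in the triple bond, the saddle point has a bond order of 2.16 for N4-N6 at the transition state and a bond order of 2.54 for C7-C3. Between the partners, partner A has given up 0.04 e of charge at the transition state, and partner B has taken up 0.04 e of charge at the transition state. The path has a single stage. On average the two forming bonds stand at 22% of their change in bond order at the transition state. The blind forecast that the transition state would be central does not hold: the transition state is early.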